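`C=N/[CH:8]=[CH:7]\[C:4](=C)[CH:5](O)[CH3:3]`

C8-H3 forms, while C3-H3 breaks and C5-C4 breaks. These are the changes that turn `C=N/[CH:8]=[CH:7]\[C:4](=C)[CH:5](O)[CH3:3]` into the two fragments `O[CH:5]=[CH2:3]` and `C=N[CH2:8][CH:7]=[C:4]=C`. In the reactant, C5 bears the hydroxyl group and the methyl carbon C3, and it is joined to C4. C4 in turn carries a terminal methylene group and is linked through C7 to C8, the carbon next to the imine nitrogen. The hydrogen H3 sits on C3 at the start and on C8 at the end. Reading the drawn structures further, C5-C3 rises to a double bond, C4-C7 rises to a double bond, and C8-C7 drops to a single bond. One fragment therefore leaves as an enol, and the other holds two double bonds that share C4. At the saddle point the reacting atoms C3, H3, C8, C7, C4 and C5 form a ring of six atoms.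

The saddle point and the minima on both sides of it were optimised at B3LYP-D3(BJ)/def2-SVP in the gas phase; each further level enters as a single point on these structures. How high is the barrier of this fragmentation, and how many kilocalories does it move when the level is changed? For the energies a convention is needed: unless something else is named, an energy here is an electronic energy at B3LYP-D3(BJ)/def2-SVP in the gas phase, and a barrier is counted from the minimum at the reactant end of the path.

The shifts come before the barriers themselves. The dispersion term can be taken out of the geometry's own level, and at B3LYP-D3(BJ)/def2-SVP, in electronic energy, the D3(BJ) dispersion term lowers the barrier, counted from the minimum at the reactant end of the path, by 1.5 kcal/mol. Going on to another level with a different basis set, set against B3LYP-D3(BJ)/def2-SVP, M06-2X/def2-TZVP//B3LYP-D3(BJ)/def2-SVP raises the barrier, counted from the minimum at the reactant end of the path, by 5.9 kcal/mol, both in electronic energy in the gas phase. For the remaining level, set against B3LYP-D3(BJ)/def2-SVP, ωB97M-V/def2-TZVP//B3LYP-D3(BJ)/def2-SVP raises the barrier, counted from the minimum at the reactant end of the path, by 8.4 kcal/mol, both in electronic energy in the gas phase.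

With the shifts in hand, the barriers can be placed side by side in the same order of levels. In the calculation, with the saddle point and the minima on both sides kept as optimised at B3LYP-D3(BJ)/def2-SVP, the barrier in electronic energy above the minimum at the reactant end of the path in the gas phase comes to 66.3 kcal/mol at B3LYP-D3(BJ)/def2-SVP, 67.8 kcal/mol at B3LYP/def2-SVP, 72.2 kcal/mol at M06-2X/def2-TZVP and 74.7 kcal/mol at ωB97M-V/def2-TZVP.

What remains open is the energy of the two fragments relative to the reactant, again level by level. The geometry's own level yields a reaction energy of 32.2 kcal/mol in electronic energy between the minima at the two ends of the path at B3LYP-D3(BJ)/def2-SVP in the gas phase. Leaving the dispersion term out, one obtains a reaction energy of 28.6 kcal/mol in electronic energy between the minima at the two ends of the path at B3LYP/def2-SVP//B3LYP-D3(BJ)/def2-SVP in the gas phase. The next single points give a reaction energy of 31.6 kcal/mol in electronic energy between the minima at the two ends of the path at M06-2X/def2-TZVP//B3LYP-D3(BJ)/def2-SVP in the gas phase. The series closes with a reaction energy of 31.7 kcal/mol in electronic energy between the minima at the two ends of the path at ωB97M-V/def2-TZVP//B3LYP-D3(BJ)/def2-SVP in the gas phase.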